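`O=[C:4]=[CH:1]/[CH:2]=[CH:6]\[CH:8]=[CH:9]\C(F)(F)F`

At the reactant end of the path, before any bond has started to change, there is one open chain and no ring. What does that chain hold? Starting from the oxygen, it runs through the ketene carbon C4 to C1, on to C2 and C6, then to C8 and C9, and C9 carries a trifluoromethyl group. The reaction as drawn is `O=[C:4]=[CH:1]/[CH:2]=[CH:6]\[CH:8]=[CH:9]\C(F)(F)F>>O=[C:4]1[CH:1]=[CH:2][CH:6]=[CH:8][C@@H:9]1C(F)(F)F`.

The step drawn here, read from left to right, is a six-electron ring closure of a dienylketene to a cyclohexa-2,4-dienone.

Where do the double bonds stand in the open chain? C4 is double-bonded both to the oxygen and to C1. C2 and C6 share a double bond, and C8 and C9 share another. The links between these units, C1-C2 and C6-C8, are drawn single. The drawing also fixes the two carbon-carbon double bonds of the chain: across the one between C2 and C6, C1 and C8 stand cis; across the one between C8 and C9, C6 and the trifluoromethyl group stand trans.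

Which bond is new? The six carbons of the chain end in C4 and C9, and C4-C9 forms. It is the one new bond of the step, and it closes a six-membered ring of C4, C1, C2, C6, C8 and C9. No bond breaks, and every other change on the drawing is a change of bond order.

What becomes of the chain's double and single bonds? C4-C1 drops to a single bond, and so do C2-C6 and C8-C9. C1-C2 rises to a double bond, and C6-C8 rises to a double bond as well. The carbon-oxygen double bond stays as drawn, and C4 is now a ring ketone carbon. No hydrogen moves: C1, C2, C6, C8 and C9 each carry one hydrogen on both sides of the arrow.

What sits at the two atoms that join? C4 carries the oxygen and no hydrogen, and its neighbour C1 carries one hydrogen. C9 carries one hydrogen and the trifluoromethyl group, the sole substituent on the chain, and its neighbour C8 carries one hydrogen. In the product C9 has four different neighbours, namely hydrogen, the trifluoromethyl carbon, C8 and C4, and it is drawn as a stereocentre of one configuration.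

How far a bond has come means the share that it has made of its change in Wiberg bond order between the path's two ends; energies are electronic, at B3LYP-D3(BJ)/def2-SVP, in the gas phase, counted from the minimum at the reactant end of the path. This step's barrier is 8.0 kcal/mol and its reaction energy -25.2 kcal/mol. The saddle point in numbers: C4-C9 2.24 Å (bond order 0.28). 28%: so far the forming bond has come at the saddle point; over 94 steps of the class, computed alike, the median is 28%, and the middle eight tenths run from 25% to 29%: this step lies at that median. Up to a reaction energy of -28.2 kcal/mol, their median, these steps make up the more downhill half, with saddle points at a median of 27%; the other half at 28%: in this class the two halves do not part clearly; this step is of the less downhill half. Beside two other classes computed alike, from the most downhill on, each with its median reaction energy and the median of how far the bonds have come at its saddle points: 46 steps of the kind a 1,3-dipolar cycloaddition of a nitrile ylide to an alkyne: -91.5 kcal/mol, 16%; this step's own class, 94 steps: -28.2 kcal/mol, 28%; 409 steps of the kind a retro-hetero-Diels-Alder loss of carbon dioxide from a 3,6-dihydro-2-pyranone to a diene: -0.4 kcal/mol, 53%.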